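In formaldehyde, `[O:6]=[CH2:5]`, the carbonyl carbon C5 bears two hydrogens beside its double bond to O6, and O6 bears no other group. The partner, `C=[C:8](N)[NH:9]C(=O)O`, is a carbamic acid substituted at nitrogen. Its C8 bears no hydrogen: it carries a terminal methylene through a carbon-carbon double bond, a primary amino group, and N9. N9 in turn carries one hydrogen and the carboxyl carbon of the carbamic acid group. The step as drawn is `[O:6]=[CH2:5].C=[C:8](N)[NH:9]C(=O)O>>C=[C:8](N)[O:6][CH2:5][NH:9]C(=O)O`. The steps of its class are taken from two public data sets and computed anew: those in which the same pattern of bonds between the same elements forms, breaks and changes in order.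

Setting the two sides of the drawing against each other locates every change on four atoms. Two bonds form, C5-N9 and C8-O6, and one breaks, N9-C8. C5-O6 drops to a single bond. The formaldehyde unit thereby enters between C8 and N9, and no second molecule is released. The terminal methylene on C8, the double bond to it and the primary amino group stand unchanged on both sides of the drawing. So does the carboxyl group on N9, with its carbonyl oxygen and its hydroxyl group, and no hydrogen changes its atom. Neither reactant nor product carries a formal charge on any atom. At the saddle point the reacting atoms C5, O6, C8 and N9 form a ring of four atoms. In the product, `C=[C:8](N)[O:6][CH2:5][NH:9]C(=O)O`, C8 bears O6 in place of N9, and C5, a methylene group on both sides, now links O6 to N9, which retains its hydrogen and its carboxyl group.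

Gas phase, electronic energies, barriers from the separated molecules; the geometries come from B3LYP-D3(BJ)/def2-SVP. At M06-2X/def2-TZVP this step's barrier is 59.6 kcal/mol, at ωB97M-V/def2-TZVP 58.9 kcal/mol: a move by -0.7 kcal/mol. Over 121 steps of the class, computed alike, that change has a median of -1.0 kcal/mol; its middle eight tenths run from -2.4 kcal/mol to -0.1 kcal/mol: this step lies inside that span. In eight of ten or more of these steps the class's median, added to the barrier at M06-2X/def2-TZVP, gave the barrier at ωB97M-V/def2-TZVP to within 1.4 kcal/mol: on a next step of the class computed alike allow for that much. For this step too the sum came within the allowance: 58.6 kcal/mol, 0.3 kcal/mol from its barrier at ωB97M-V/def2-TZVP; without the median added the miss is 0.7 kcal/mol; this step is one of the 121 steps counted.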